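`c1ccc([CH:7]=[N+:6]=[N-:2])cc1.C[C:3]1=[CH:8]C1`

The bonds change in a ring of five atoms: C7, N6 and N2 from one partner, C3 and C8 from the other. The first partner is `c1ccc([CH:7]=[N+:6]=[N-:2])cc1`, a chain in which the benzylic carbon C7 carries the phenyl group and a hydrogen, the central nitrogen N6 is drawn with a positive formal charge, and the terminal nitrogen N2 with a negative one. The second partner is `C[C:3]1=[CH:8]C1`, a ring of three carbons with one double bond, C8-C3; C3 bears the methyl group and C8 a hydrogen, and a methylene carbon joins the two. The product is `C[C@@:3]12C[C@@H:8]1[C@H:7](c1ccccc1)[N:6]=[N:2]2`. In it the small carbon ring is kept and shares its C8-C3 edge with a new ring that holds both nitrogens, so a bicyclic skeleton results.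

Reading the drawn structures side by side gives the list of changes. C7-C8 forms, and it links the benzylic carbon to the unsubstituted alkene carbon. N2-C3 forms, and it links the terminal nitrogen to the methyl-bearing carbon. C8-C3 drops to a single bond, and C7-N6 drops to a single bond as well. The formal charges on the two nitrogens are gone in the product, where N6 and N2 are joined by a double bond.

Several questions are open. How high does the energy stand at the top of the path? Where in the stretch of bond changes does the transition state lie? Does the molecule pass through the changes in one stage or in several? And how far have the two new bonds come at the transition state?

Two conventions are needed for the answers. For the electronic quantities, the bond orders are of Wiberg's kind, in the IAO basis and the charges are IAO charges. For the energetics, energies are given in electronic energy at B3LYP-D3(BJ)/def2-SVP in the gas phase, unless something else is named, and a barrier is counted from the complex of the two partners.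

The path is followed from the reactant end, and the quantities to watch are the two gaps that have to close, C7 to C8 and N2 to C3. In the calculation, at 3% of the stretch of the path in which the bonds change the electronic energy at B3LYP-D3(BJ)/def2-SVP in the gas phase is 7.7 kcal/mol above the complex of the two partners, with C7-C8 at 2.64 Å (bond order 0.06), N2-C3 at 2.64 Å (0.05).

The next thing to locate is the summit. According to the computed path, the transition state comes at 30% of the stretch of the path in which the bonds change, and judged by how far the bond changes have come, the transition state is early. Its height comes out as a barrier of 13.4 kcal/mol in electronic energy above the complex of the two partners at B3LYP-D3(BJ)/def2-SVP in the gas phase. A single-point energy on the same geometry yields a barrier of 15.4 kcal/mol in electronic energy above the complex of the two partners at ωB97M-V/def2-TZVP//B3LYP-D3(BJ)/def2-SVP in the gas phase.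

With the summit placed, the two new bonds can be set against each other there. The bond orders show that C7-C8 and N2-C3 are about equally far along at the transition state. As for the course of the whole process, along the path the bonds change in one stage.

What remains is the product side of the summit, where the same two distances and their bond orders are again the things to look at, now alongside the energy relative to the starting complex. On that side, at 75% of the stretch of the path in which the bonds change the electronic energy at B3LYP-D3(BJ)/def2-SVP in the gas phase is 17.0 kcal/mol below the complex of the two partners, with C7-C8 at 1.77 Å (bond order 0.85), N2-C3 at 1.90 Å (0.72).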